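In the bicyclic lactone `C[C:11]1=[CH:6][C@@H:8]2[C:4](=O)[O:2][C@H:3]1[CH:10]=[C:9]2c1cccs1`, the bridgehead C8 carries the carbonyl carbon C4 and the bridgehead C3 carries the ring oxygen O2. C9, the alkene carbon bonded to C8, bears the group that varies: a 2-thienyl group here and a trifluoromethyl group in `CC1=C[C@H]2C(=O)O[C@@H]1C=C2C(F)(F)F`. The step as drawn is `C[C:11]1=[CH:6][C@@H:8]2[C:4](=O)[O:2][C@H:3]1[CH:10]=[C:9]2c1cccs1>>C[c:11]1[cH:6][cH:8][c:9](-c2cccs2)[cH:10][cH:3]1.O=[C:4]=[O:2]`. C8-C4 and C3-O2 break, carbon dioxide leaves, and the six ring carbons remain as a benzene ring. No bond to C9 forms or breaks as drawn, and the group stands next to C8, an atom that loses a bond.

From these structures, the forecaster pictured the carbon-oxygen bond running ahead of the carbon-carbon bond. It reasoned that partial positive charge would develop at C3 and would be relayed through the C10 double bond onto C9. A substituent on C9 that donates into this charge should lower the transition state, and one that withdraws density should raise it. The forecaster judged that the 2-thienyl group would push density toward C9. It thought that the trifluoromethyl group would destabilize the same charge. The forecaster concluded that the 2-thienyl member would have the lower barrier. It expected the gap to be moderate since the charge at C9 would be partial.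

The level is ωB97M-V/def2-TZVP//B3LYP-D3(BJ)/def2-SVP in the gas phase and the energies are given in electronic energy, unless something else is named; a barrier is counted from the reactant at its lowest located minimum. The blind forecast that the 2-thienyl member would have the lower barrier holds: the barrier in electronic energy above the reactant at its lowest located minimum at ωB97M-V/def2-TZVP//B3LYP-D3(BJ)/def2-SVP in the gas phase for the trifluoromethyl member, 21.2 kcal/mol, is higher than that for the 2-thienyl member, 19.4 kcal/mol. Set side by side, the barrier in electronic energy above the reactant at its lowest located minimum at ωB97M-V/def2-TZVP//B3LYP-D3(BJ)/def2-SVP in the gas phase of the 2-thienyl member lies 1.8 kcal/mol below that of the trifluoromethyl member. Now the size of that gap. The blind forecast of 2.5 kcal/mol for the gap by which the 2-thienyl member would lie below the other, both barriers taken in electronic energy above the reactant at its lowest located minimum at ωB97M-V/def2-TZVP//B3LYP-D3(BJ)/def2-SVP in the gas phase, came out 0.7 kcal/mol too large, which counts as a hit.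

At each transition state, the bond to ask about next is C8-C4, the one broken at the neighbour of C9, and then C3-O2. Bond orders are Wiberg bond orders in the IAO basis and charges are IAO charges, at B3LYP-D3(BJ)/def2-SVP. At the transition state of the 2-thienyl member, C3-O2 is further along than C8-C4, and at the transition state of the trifluoromethyl member, C3-O2 is further along than C8-C4. As for the place on the path, the transition state is early in both members. How evenly the two breaking bonds change is a further question, and here the synchronicity at the transition state of the trifluoromethyl member, 0.75, is larger than that at the transition state of the 2-thienyl member, 0.65. Turning to the reacting atoms, the two members are about the same in the mean share of their change in bond order that the two breaking bonds have made, the charge on C8, the charge on C3, the charge on O2 and the charge on C4, all at the transition state. At the end of the step, with carbon dioxide gone and the benzene ring in place, the reaction energy in electronic energy between the separate, relaxed molecules of the two sides at ωB97M-V/def2-TZVP//B3LYP-D3(BJ)/def2-SVP in the gas phase for the 2-thienyl member, -41.1 kcal/mol, is higher than that for the trifluoromethyl member, -43.6 kcal/mol. For comparison, the barrier in electronic energy above the reactant at its lowest located minimum at B3LYP-D3(BJ)/def2-SVP in the gas phase for the 2-thienyl member, 14.4 kcal/mol, is lower than that for the trifluoromethyl member, 16.1 kcal/mol.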